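Read as drawn, the acylketene `C[C:8](=[O:3])[CH:5]=[C:2]=[O:10]` carries a methyl group on the ketone carbon C8, and C8 is joined through C5 to the ketene carbon C2, which bears the terminal oxygen O10. The imine `C/[N:1]=[CH:4]/c1ccc(Cl)cc1` has a methyl group on N1 and a para-chlorophenyl group on C4. In the product `C[C:8]1=[CH:5][C:2](=[O:10])[N:1](C)[C@@H:4](c2ccc(Cl)cc2)[O:3]1` the chain from O3 to C2 and the two imine atoms make up a six-membered ring. The bonds C2-N1 and O3-C4 form. C8-C5 rises to a double bond, while O3-C8, C5-C2 and C4-N1 each drop to a single bond. C2 ends as the carbonyl carbon next to N1, and C4 carries the aryl group between nitrogen and oxygen.

The forecaster reasoned that a ketene carbon bearing an acyl group should be very electrophilic and that the methyl-bearing nitrogen, with its lone pair, should be a good nucleophile. It thought that the aryl group would stabilise positive character developing at the imine carbon, and that the chlorine would change this only slightly. The forecaster concluded that the climb to the saddle point would cost something, though nothing prohibitive. For the reaction energy, the forecaster argued that two pi bonds would be exchanged for two sigma bonds, one of them a strong amide bond. It expected a conjugated ring product and therefore a clear release of energy.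

Any figure for the climb needs a convention, and here barriers are counted from the separated molecules; unless something else is named they are given in electronic energy, in the gas phase, at ωB97M-V/def2-TZVP//B3LYP-D3(BJ)/def2-SVP. On that footing the saddle point stands at a 0.6 kcal/mol barrier in electronic energy above the separated molecules at ωB97M-V/def2-TZVP//B3LYP-D3(BJ)/def2-SVP in the gas phase. Concerning the height of this climb, the blind forecast of 11.0 kcal/mol for the barrier in electronic energy above the separated molecules at ωB97M-V/def2-TZVP//B3LYP-D3(BJ)/def2-SVP in the gas phase was 10.4 kcal/mol too high.

The same saddle point can be quoted in other kinds of energy. For the vibrational ground level, going from electronic energy to electronic energy with zero-point energy at B3LYP-D3(BJ)/def2-SVP in the gas phase moves the barrier, counted from the separated molecules, by 1.0 kcal/mol, which counts as about the same. With thermal terms included, going from electronic energy to enthalpy at B3LYP-D3(BJ)/def2-SVP in the gas phase moves the barrier, counted from the separated molecules, by 0.9 kcal/mol, which counts as about the same. The free energy of activation is the free-energy difference between the saddle point and the chosen starting point, enthalpy and entropy both counted at a stated temperature and standard state. In the harmonic treatment the calculation yields a 13.4 kcal/mol barrier in free energy (harmonic, 1 atm) above the separated molecules at ωB97M-V/def2-TZVP//B3LYP-D3(BJ)/def2-SVP in the gas phase. Treating the low modes differently leads to a 15.1 kcal/mol barrier in free energy (low modes after Grimme, 1 atm) above the separated molecules at ωB97M-V/def2-TZVP//B3LYP-D3(BJ)/def2-SVP in the gas phase. A change of standard state, with that treatment kept, leaves a 13.2 kcal/mol barrier in free energy (low modes after Grimme, 1 M) above the separated molecules at ωB97M-V/def2-TZVP//B3LYP-D3(BJ)/def2-SVP in the gas phase.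

Across the whole step the computed result is a -35.7 kcal/mol reaction energy in electronic energy between the separate, relaxed molecules of the two sides at ωB97M-V/def2-TZVP//B3LYP-D3(BJ)/def2-SVP in the gas phase. The blind forecast of -29.0 kcal/mol for the reaction energy in electronic energy between the separate, relaxed molecules of the two sides at ωB97M-V/def2-TZVP//B3LYP-D3(BJ)/def2-SVP in the gas phase was 6.7 kcal/mol too high.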